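How far is the reaction energy of this step corrected, and what does the step do to its atoms?

Look at the ring of atoms in which the bonds change, in the reaction as drawn: `O=[N+]([O-])c1ccc([C:8]([O:4][CH2:1][CH:5]=[CH2:2])=[S:9])cc1>>O=[N+]([O-])c1ccc([C:8](=[O:4])[S:9][CH2:2][CH:5]=[CH2:1])cc1`. The step drawn here, read from left to right, is a [3,3] rearrangement of an O-allylic thiono compound to the S-allylic thiolo compound, drawn as one step.

The reacting atoms form a ring of six atoms, O4, C8, S9, C2, C5 and C1, and at the transition state that ring has the boat shape. On the left stands one molecule, an ester of a thiobenzoic acid with its allyl group on oxygen: C8 is a thiocarbonyl carbon, and O4 links it to the methylene end C1. On the right stands again one molecule, an isomer of the first, a thioester with its allyl group on sulfur: C8 is a carbonyl carbon, and S9 links it to the methylene end C2. The new bond on the product side is S9-C2, and the bond that is gone is O4-C1. The drawn double bonds change places as well: C8-O4 rises to a double bond, S9-C8 drops to a single bond, C1-C5 rises to a double bond, and C5-C2 drops to a single bond. C1 and C2 carry no substituent, each being a methylene end on the side where it is bonded to a heteroatom and a terminal alkene carbon on the other. C5 carries one hydrogen. At C8 sits a benzene ring, and the ring position across from C8 holds a nitro group.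

Everything here is at B3LYP-D3(BJ)/def2-SVP in the gas phase, the geometries and harmonic frequencies too; both reaction energies are taken between the reactant and the product, each at its lowest located minimum, the reactant side's energy being taken off the product side's; throughout this class one molecule becomes another; free energies are for ideal gases at 298.15 K, each species at 1 atm. A correction of -1.0 kcal/mol leads from this step's reaction energy of -10.5 kcal/mol in electronic energy to -11.5 kcal/mol in free energy. -0.4 kcal/mol is the entropy term by itself: with the count of molecules unchanged, translation carries over and rotation nearly so; beside the entropy term stands -0.6 kcal/mol of zero-point energy and thermal enthalpy. For the 14,077 computed steps of whatever class in which one molecule becomes another, the largest with 26 non-hydrogen atoms, the corrections centre on a median of 0.0 kcal/mol, with four in five between -1.7 kcal/mol and +2.8 kcal/mol; a step of an unknown class can go by its electronic reaction energy alone, give or take 2.8 kcal/mol. In this class by itself 344 steps are counted: a median correction of -1.0 kcal/mol, with four in five from -1.8 kcal/mol to -0.2 kcal/mol; this step's own correction lies inside that range. For a further step of the class: take 1.0 kcal/mol off its electronic reaction energy to obtain the one in free energy; margin 0.8 kcal/mol, that range's farthest reach from its median; neither margin says how accurate a reaction energy is at this level: each measures the spread of the correction. On this step the coarser rule adds nothing: -10.5 kcal/mol against -11.5 kcal/mol computed, 1.0 kcal/mol apart, inside the coarser rule's margin of 2.8 kcal/mol. The class's rule on this step: -10.5 kcal/mol less 1.0 kcal/mol gives -11.5 kcal/mol, which is the computed value to the tenth; on this step the class's rule is the closer of the two.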